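Which groups sit on the atoms that will react? One molecule is `[CH:9]#[N+:4][NH-:2]`, a chain of three heavy atoms. Its end carbon, C9, bears one hydrogen and is triply bonded to N4, which has a formal positive charge. N4 is joined to N2, which bears one hydrogen and a formal negative charge. Neither end of the chain holds any group but hydrogen.

The other molecule is `C1COC(C[C:3]#[CH:8])O1`, an alkyne with its triple bond between C3 and C8. C8 is the terminal carbon and bears one hydrogen. C3 bears a methylene group, and that methylene is attached to the acetal carbon of a five-membered ring with two oxygens. None of the atoms of that ring is a reacting atom.

What can these two molecules do? C9 and N2 are the ends of the chain, C3 and C8 the ends of the triple bond, and each end of the chain can bond to one alkyne carbon. Two new bonds form and a five-membered ring closes. There are two ways to pair the ends, and each is a path of its own.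

On the substituted carbon at carbon path, C9 goes to the substituted carbon: `[CH:9]#[N+:4][NH-:2].C1COC(C[C:3]#[CH:8])O1>>C1COC(C[c:3]2[cH:9][n:4][nH:2][cH:8]2)O1`. C9-C3 and N2-C8 form, and the product is `[cH:9]1[n:4][nH:2][cH:8][c:3]1CC1OCCO1`, with the methylene on a ring carbon flanked by C9 and C8. On the substituted carbon at nitrogen path, the pairing is crossed: `[CH:9]#[N+:4][NH-:2].C1COC(C[C:3]#[CH:8])O1>>C1COC(C[c:3]2[nH:2][n:4][cH:9][cH:8]2)O1`. C9-C8 and N2-C3 form, and the product is `[cH:9]1[cH:8][c:3](CC2OCCO2)[nH:2][n:4]1`, where the ring carbon with the methylene is bonded directly to N2.

Which pairing would the structures alone suggest? The forecaster reasoned that the acetal group would act as a weakly donating alkyl group. It thought that the acetal would neither conjugate with the triple bond nor polarize it strongly. The forecaster expected that the unoccupied orbital of the alkyne would have its larger lobe on C3. It expected that the chain would react through its occupied orbital, with the largest lobe on N2. The forecaster reasoned that matching these large lobes would pair N2 with C3 and C9 with C8. The forecaster expected that the substituted carbon at nitrogen path would have the lower barrier. It also guessed a figure for the gap between the two barriers.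

The setting, unless another is named: electronic energy, ωB97M-V/def2-TZVP//B3LYP-D3(BJ)/def2-SVP, the gas phase, with a barrier measured from the separated molecules. The blind forecast that the substituted carbon at nitrogen path would have the lower barrier does not hold: the barrier in electronic energy above the separated molecules at ωB97M-V/def2-TZVP//B3LYP-D3(BJ)/def2-SVP in the gas phase on the substituted carbon at carbon path, 8.4 kcal/mol, is lower than that on the substituted carbon at nitrogen path, 9.9 kcal/mol. As to the size of the gap, the blind forecast of 1.5 kcal/mol for the gap by which the substituted carbon at nitrogen path would lie below the other, both barriers taken in electronic energy above the separated molecules at ωB97M-V/def2-TZVP//B3LYP-D3(BJ)/def2-SVP in the gas phase, came out 3.0 kcal/mol too large.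

What do the two transition states look like? On each path the reacting atoms form a ring of five atoms. Bond orders are Wiberg bond orders in the IAO basis, at B3LYP-D3(BJ)/def2-SVP.

Take the pairing of C9 with C3. The calculation finds C9-C3 at 2.29 Å and N2-C8 at 2.43 Å at the transition state of the substituted carbon at carbon path. On average the two forming bonds stand at 17% of their change in bond order, with a synchronicity of 0.93 at the transition state of the substituted carbon at carbon path. At the transition state of the substituted carbon at carbon path, C9-C3 and N2-C8 are about equally far along.

Then comes the crossed pairing, with C9-C8 at 2.30 Å and N2-C3 at 2.47 Å at the transition state of the substituted carbon at nitrogen path. On average the two forming bonds stand at 16% of their change in bond order, with a synchronicity of 0.88 at the transition state of the substituted carbon at nitrogen path.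

Where does that leave the two paths? The substituted carbon at carbon path is favoured over the substituted carbon at nitrogen path, of the paths computed, and the barrier in electronic energy above the separated molecules at ωB97M-V/def2-TZVP//B3LYP-D3(BJ)/def2-SVP in the gas phase of the substituted carbon at carbon path lies 1.5 kcal/mol below that of the substituted carbon at nitrogen path.

How do the two transition states stand on progress along the path? The transition state is early in both paths. The mean share of their change in bond order that the two forming bonds have made at the transition state of the substituted carbon at nitrogen path, 16%, and that at the transition state of the substituted carbon at carbon path, 17%, are about the same.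

What of the two products? The reaction energy in electronic energy between the separate, relaxed molecules of the two sides at ωB97M-V/def2-TZVP//B3LYP-D3(BJ)/def2-SVP in the gas phase on the substituted carbon at nitrogen path, -114.0 kcal/mol, is lower than that on the substituted carbon at carbon path, -111.6 kcal/mol.

And with the method used for the geometries? The barrier in electronic energy above the separated molecules at B3LYP-D3(BJ)/def2-SVP in the gas phase on the substituted carbon at carbon path, 5.0 kcal/mol, is lower than that on the substituted carbon at nitrogen path, 7.0 kcal/mol.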